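Read from the structures as drawn, the diene `[CH2:5]=[CH:2]/[CH:4]=[CH:8]/C` carries a methyl group on C8, while its other terminus, C5, is an unsubstituted methylene end. In the alkene `CO/[CH:1]=[CH:3]/[N+](=O)[O-]` the two reacting carbons each bear one substituent: a methoxy group on C1 and a nitro group on C3, placed trans across the double bond. With labels the step is `C/[CH:8]=[CH:4]/[CH:2]=[CH2:5].CO/[CH:1]=[CH:3]/[N+](=O)[O-]>>CO[C@@H:1]1[C@@H:8](C)[CH:4]=[CH:2][CH2:5][C@H:3]1[N+](=O)[O-]`.

Two new bonds appear. C5-C3 forms between the methylene end and the nitro-bearing carbon. C8-C1 forms between the methyl-bearing carbon and the methoxy-bearing carbon. Within the diene, C5-C2 drops to a single bond and C4-C8 drops to a single bond, while C2-C4 rises to a double bond. In the alkene, C3-C1 drops to a single bond. The product `CO[C@H]1[C@H]([N+](=O)[O-])CC=C[C@@H]1C` is a cyclohexene with methyl, methoxy and nitro groups on three adjacent ring carbons. At the saddle point the reacting atoms form a ring of six atoms, and the arrangement located is endo.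

The saddle point and the minima on both sides were optimised at one level only; every other level enters as a single point on those geometries. How high is the barrier at the geometry's own level, and how does the number differ at each of the other levels? What does each give for the reaction energy?

As to conventions, the level is B3LYP-D3(BJ)/def2-SVP in the gas phase and the energies are given in electronic energy, unless something else is named; a barrier is counted from the separated molecules. The optimisation itself yields a 15.7 kcal/mol barrier in electronic energy above the separated molecules at B3LYP-D3(BJ)/def2-SVP in the gas phase. It is accompanied by a reaction energy in electronic energy between the separate, relaxed molecules of the two sides at B3LYP-D3(BJ)/def2-SVP in the gas phase that comes to -41.0 kcal/mol.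

The next level in the sequence gives a 27.4 kcal/mol barrier in electronic energy above the separated molecules at B3LYP/6-31G(d)//B3LYP-D3(BJ)/def2-SVP in the gas phase. Against the geometry's own level, in electronic energy in the gas phase, the change from B3LYP-D3(BJ)/def2-SVP to B3LYP/6-31G(d)//B3LYP-D3(BJ)/def2-SVP raises the barrier, counted from the separated molecules, by 11.7 kcal/mol. For the two sides of the equation the same single points give a reaction energy in electronic energy between the separate, relaxed molecules of the two sides at B3LYP/6-31G(d)//B3LYP-D3(BJ)/def2-SVP in the gas phase that comes to -31.4 kcal/mol.

The remaining level returns a 24.6 kcal/mol barrier in electronic energy above the separated molecules at ωB97X-D/def2-TZVP//B3LYP-D3(BJ)/def2-SVP in the gas phase. It comes with a reaction energy in electronic energy between the separate, relaxed molecules of the two sides at ωB97X-D/def2-TZVP//B3LYP-D3(BJ)/def2-SVP in the gas phase that comes to -41.8 kcal/mol. For this one saddle point, in electronic energy in the gas phase, the change from B3LYP-D3(BJ)/def2-SVP to ωB97X-D/def2-TZVP//B3LYP-D3(BJ)/def2-SVP raises the barrier, counted from the separated molecules, by 8.9 kcal/mol.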